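`FC(F)(F)/[CH:1]=[CH:7]/[CH:9]=[CH2:8].O=C1OC[CH:3]=[CH:4]1`

Let us draw the ring in which the bonds change: C1, C7, C9 and C8 from one molecule, C3 and C4 from the other. At the saddle point these six reacting atoms close a ring, and the shape found there is exo.

The four-carbon partner is the diene `FC(F)(F)/[CH:1]=[CH:7]/[CH:9]=[CH2:8]`. C1 carries the trifluoromethyl group and C8 is the free methylene end. The two-carbon partner is `O=C1OC[CH:3]=[CH:4]1`, an unsaturated lactone whose ring holds five atoms as drawn. C4 sits next to the carbonyl carbon and C3 sits next to the ring methylene that leads to oxygen.

Now we read the product, `O=C1OC[C@@H:3]2[CH2:8][CH:9]=[CH:7][C@@H:1](C(F)(F)F)[C@H:4]12`. Two bonds form: C8-C3 is a new bond, and C1-C4 is a new bond. In the diene, C8-C9 drops to a single bond and C7-C1 drops to a single bond, while C9-C7 rises to a double bond. In the lactone, C3-C4 drops to a single bond. So the carbon that carries the trifluoromethyl group ends up joined to the carbon beside the carbonyl group, and a new carbocycle is fused onto the lactone.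

That much the drawings tell us. What they leave open is the energy. How high is the saddle point above the two separate molecules? How much energy does the ring closure release? And how far does the answer depend on the level we name beside it?

Before any number goes on the board we fix our convention: what follows is electronic energy at B3LYP-D3(BJ)/def2-SVP in the gas phase wherever nothing else is named, with each barrier counted from the separated molecules. The saddle point and the minima on both sides were optimised at that level, and every other level is a single point on those structures.

For the climb, the optimised structures yield a 16.1 kcal/mol barrier in electronic energy above the separated molecules at B3LYP-D3(BJ)/def2-SVP in the gas phase. Across the whole step we write a reaction energy of -45.5 kcal/mol in electronic energy between the separate, relaxed molecules of the two sides at B3LYP-D3(BJ)/def2-SVP in the gas phase.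

Now we go through the other levels by name. Next on the board is a 21.1 kcal/mol barrier in electronic energy above the separated molecules at M06-2X/6-311+G(d,p)//B3LYP-D3(BJ)/def2-SVP in the gas phase. Set against our starting entry, in electronic energy in the gas phase, the change from B3LYP-D3(BJ)/def2-SVP to M06-2X/6-311+G(d,p)//B3LYP-D3(BJ)/def2-SVP raises the barrier, counted from the separated molecules, by 5.0 kcal/mol. The same level has a reaction energy of -45.9 kcal/mol in electronic energy between the separate, relaxed molecules of the two sides at M06-2X/6-311+G(d,p)//B3LYP-D3(BJ)/def2-SVP in the gas phase.

Then we enter a 19.1 kcal/mol barrier in electronic energy above the separated molecules at PBE0-D3(BJ)/def2-TZVP//B3LYP-D3(BJ)/def2-SVP in the gas phase. Here, in electronic energy in the gas phase, the change from B3LYP-D3(BJ)/def2-SVP to PBE0-D3(BJ)/def2-TZVP//B3LYP-D3(BJ)/def2-SVP raises the barrier, counted from the separated molecules, by 3.0 kcal/mol. Beside it stands a reaction energy of -46.7 kcal/mol in electronic energy between the separate, relaxed molecules of the two sides at PBE0-D3(BJ)/def2-TZVP//B3LYP-D3(BJ)/def2-SVP in the gas phase.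

The remaining entry is a 20.2 kcal/mol barrier in electronic energy above the separated molecules at ωB97X-D/def2-SVP//B3LYP-D3(BJ)/def2-SVP in the gas phase. For the whole step this level has a reaction energy of -53.5 kcal/mol in electronic energy between the separate, relaxed molecules of the two sides at ωB97X-D/def2-SVP//B3LYP-D3(BJ)/def2-SVP in the gas phase. As for its shift, in electronic energy in the gas phase, the change from B3LYP-D3(BJ)/def2-SVP to ωB97X-D/def2-SVP//B3LYP-D3(BJ)/def2-SVP raises the barrier, counted from the separated molecules, by 4.1 kcal/mol.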